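I read the drawing: `C1CCC[N:7](CC2=C[C@H](OCC2=O)OC)C1.[Br:5][CH2:3]C=C>>C1C[N+:7]([CH2:3]C=C)(CC2C(=O)CO[C@H](OC)C=2)CCC1.[Br-:5]`. N7 sits in a saturated ring and carries three carbon groups. Two of them are ring carbons. The third is a methylene joined to a second ring, and that ring holds a ketone, a carbon-carbon double bond and a methoxy group. C3 is a methylene carbon. It carries Br5 and a vinyl group. On the right, N7 bears a positive formal charge and Br5 stands alone as bromide. So I commit to two changes: N7-C3 forms and C3-Br5 breaks.

The step is an SN2 attack on an alkyl halide by a tertiary amine.

What can the structures tell me about the barrier? I take up the forecaster's reasoning here. The forecaster reasoned that the vinyl group and bromide as a leaving group should lower the barrier. It reasoned that N7 should be a good nucleophile, but that the enone unit next to it should weaken that slightly. The forecaster expected the charge separation between two neutral molecules to raise the barrier again. The forecaster judged the balance of these effects and fixed a figure for the barrier. The forecaster pictured a late transition state. It expected C3-Br5 to be strongly stretched and N7-C3 to be fairly short.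

Now I turn to the calculation. OrbMol v2 (a neural network potential) gave the geometries and energies. The scale is gas-phase electronic energy, from the separated molecules, unless noted. Wiberg bond orders and charges are those of GFN2-xTB.

For the breaking bond I have C3-Br5 of length 1.96 Å at the reactant end. The forming bond has its reference too: N7-C3 at 1.53 Å at the path's product end. Now the key geometry. I find an N7-C3 length of 1.98 Å and C3-Br5 at 2.58 Å at the saddle point. The guess of 2.08 Å for N7-C3 is 0.10 Å longer than the calculated value. The guess of 2.52 Å for C3-Br5 is 0.06 Å shorter than the calculated value.

How much bond is there at this point? I read N7-C3 with a bond order of 0.37 and C3-Br5 with a bond order of 0.42. The three reacting atoms make an angle N7-C3-Br5 of 164° in the transition structure.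

One question remains. How high is this saddle point? The climb comes to a barrier of 22.4 kcal/mol. The blind guess of 16.0 kcal/mol for the barrier lies 6.4 kcal/mol under the calculated value. A single starting conformer lies behind the barrier. The potential stands in for ωB97M-V/def2-TZVPD.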